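Which bonds have to be made and which broken in `[BH3-:5][NH3+:6].C/[CH:3]=[N:7]/C>>[BH2:5][NH2:6].C[CH2:3][NH:7]C`? The step drawn here, read from left to right, is a transfer of two hydrogens from an amine borane to an imine. The labels give you the answer. H6-N7 and H5-C3 are the two bonds that form, and H6-N6 and B5-H5 are the two that break.

What is the molecule on the left? It is the amine borane `[BH3-:5][NH3+:6]`, with B5 and N6 joined by a single bond and nothing but hydrogens around them. B5 bears three hydrogens, H5 among them, and a formal negative charge. N6 bears three hydrogens, H6 among them, and a formal positive charge. Of the three on each atom, one takes part in the reaction and two stay where they are.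

And its companion? That is the imine `C/[CH:3]=[N:7]/C`, which has no formal charge on any atom. C3 and N7 are joined by a double bond. C3 bears a methyl group and one hydrogen, and N7 bears a methyl group and no hydrogen at all. Neither methyl group has a bond that changes.

Where does each hydrogen end up? H6 is bonded to N6 on the left and to N7 on the right, so nitrogen hands its hydrogen to nitrogen. H5 is bonded to B5 on the left and to C3 on the right, so boron hands its hydrogen to carbon. The two receiving atoms are the ends of the double bond, and C3-N7 drops to a single bond. No bond between two heavy atoms breaks anywhere in the drawing, and the two hydrogens are all that passes between the molecules.

What stands on the right, then? From the amine borane comes `[BH2:5][NH2:6]`, in which B5 and N6 bear two hydrogens each and the formal charges are gone. From the imine comes the amine `C[CH2:3][NH:7]C`, whose C3 now bears two hydrogens and whose N7 bears one.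

Counted from the separated molecules; in this class two molecules meet at the saddle point; all at B3LYP-D3(BJ)/def2-SVP, geometries and harmonic frequencies too, as ideal gases at 298.15 K and 1 atm each. The Gibbs free energy of activation is the electronic barrier plus the changes in zero-point energy and thermal enthalpy, plus the entropy term, which is minus the temperature times the change in entropy. In electronic energy 5.2 kcal/mol, in free energy 14.9 kcal/mol: this reaction's correction comes to +9.7 kcal/mol. Two molecules become one unit at the saddle point, so free motion turns into vibration: the entropy term alone comes to +11.9 kcal/mol. 51 reactions counted for the class: a median correction of +10.0 kcal/mol, four in five between +9.1 kcal/mol and +11.7 kcal/mol; here it lies inside that range. Adding 10.0 kcal/mol to the electronic barrier of each of these reactions gave the one in free energy to within 1.7 kcal/mol in at least four cases in five: the margin to keep. Here: 5.2 kcal/mol plus 10.0 kcal/mol makes 15.2 kcal/mol, against 14.9 kcal/mol computed: 0.3 kcal/mol apart, inside the margin. On the same geometries the more reliable ωB97M-V/def2-TZVP gives this step an electronic barrier of 12.7 kcal/mol.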